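In `CC(=O)[C:3]#[N+:5][S-:1].[CH2:8]=[O:6]>>CC(=O)[C:3]1=[N:5][S:1][O:6][CH2:8]1`, an acetyl group sits on C3, the carbon end of the nitrile sulfide, and C8, the carbon of formaldehyde, carries two hydrogens. As drawn, from left to right, this step is a 1,3-dipolar cycloaddition of a nitrile sulfide to a carbonyl group. This way round is one of two ways in which these two partners could add; calculation alone does not settle which way such partners take in an experiment. The nitrile sulfide `CC(=O)[C:3]#[N+:5][S-:1]` has a triple bond between C3 and N5, a formal positive charge on N5 and a formal negative charge on S1. Formaldehyde, `[CH2:8]=[O:6]`, has a double bond between C8 and O6. Two bonds form: C3-C8 between the two carbons, and S1-O6 between sulfur and oxygen. C3-N5 is drawn as a double bond in the product, and C8-O6 drops to a single bond. The product `CC(=O)[C:3]1=[N:5][S:1][O:6][CH2:8]1` is a neutral five-membered ring with sulfur and oxygen as neighbours, and C8 is now its methylene carbon. Geometries from B3LYP-D3(BJ)/def2-SVP; on them electronic energies in the gas phase, barriers from the separated molecules. At B3LYP-D3(BJ)/def2-SVP this step's barrier is 7.6 kcal/mol, at ωB97M-V/def2-TZVP 12.1 kcal/mol: a move by +4.5 kcal/mol. The median move among 52 steps of its class computed alike is +3.0 kcal/mol; eight of ten are found in the span from +2.0 kcal/mol to +4.0 kcal/mol: this step lies over the upper end of that span. For a next step of this class computed alike, add the class's median to its barrier at B3LYP-D3(BJ)/def2-SVP and allow 1.0 kcal/mol either way for the barrier at ωB97M-V/def2-TZVP: in eight of ten cases or more a counted step stayed within the allowance. Two distances for this step: 4.5 kcal/mol between its barriers at B3LYP-D3(BJ)/def2-SVP and at ωB97M-V/def2-TZVP as they stand, 1.5 kcal/mol once the median is added (10.6 kcal/mol): the latter is outside the allowance. This step is not among the 52 steps counted.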